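`O=[C:7]1[CH2:5][C:9](c2ccc(Br)cc2)=[CH:4][CH2:8][O:2]1`

What sits on the reacting atoms? C9 carries a bromophenyl group, with the bromine para to the point of attachment, and C9 shares the ring's one carbon-carbon double bond with C4, which bears a single hydrogen. C5 is a methylene group between C9 and the carbonyl carbon C7. C8 is a methylene group too, and it stands between C4 and the ring oxygen O2. C7 and O2 make up the ester group of the ring.

What is the ring, and what becomes of it? Going round, the ring atoms are C7, C5, C9, C4, C8 and O2, so the molecule is a six-membered ring ester. The reaction as drawn is `O=[C:7]1[CH2:5][C:9](c2ccc(Br)cc2)=[CH:4][CH2:8][O:2]1>>O=[C:7]=[O:2].Brc1ccc([C:9](=[CH2:5])[CH:4]=[CH2:8])cc1`. One molecule becomes two: carbon dioxide and a diene that still carries the bromophenyl group on C9.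

Which bonds have to change? Two bonds break, C5-C7 and C8-O2, and that opens the ring at two places. C7 leaves with O2 and the carbonyl oxygen, and O2-C7 rises to a double bond. In the four-carbon piece that remains, C5-C9 rises to a double bond, C4-C8 rises to a double bond, and C9-C4 drops to a single bond. Every pair of atoms bonded on the right of the arrow is already bonded in the ring. No hydrogen moves: C5 and C8 keep their two hydrogens each and turn into the methylene ends of the diene. The bromophenyl group has no bond on the list of changes.

How high is the saddle point that links the ring to these two products?

No structure was relaxed in a solvent: each number there rests on single points at the gas-phase geometries and is set against the gas phase; energies are electronic, at B3LYP-D3(BJ)/def2-SVP, the barrier counted from the minimum at the reactant end of the path; 0.5 kcal/mol or less counts as about the same. For the loss of carbon dioxide from the ring, the calculation finds a barrier of 36.1 kcal/mol in the gas phase. The conductor-like model lowers the barrier by 2.4 kcal/mol in acetonitrile and lowers it by 1.2 kcal/mol in toluene. SMD lowers the barrier by 1.5 kcal/mol in acetonitrile and lowers it by 0.5 kcal/mol in toluene: the second counts as about the same as in the gas phase. Between the conductor-like model and SMD the barrier differs most for acetonitrile: by 0.9 kcal/mol, SMD's being the higher.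

The charges are IAO charges. The labelled atoms are the ring atoms C7, C5, C9, C4, C8 and O2 as drawn, at which C5-C7 and C8-O2 break, O2-C7, C5-C9 and C4-C8 rise to double bonds, and C9-C4 drops to a single bond. Signs aside, the labelled atoms bear 0.28 e more charge at the transition state than at the reactant end of the path. Take 100 steps computed alike whose labelled atoms bear over 0.10 e more charge, signs aside, at the transition state: acetonitrile in the conductor-like model lowers the barrier in 71 of them, leaves it about the same in 20 and raises it in 9; this step is among the 71 with the lower barrier; in SMD acetonitrile lowers this step's barrier.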